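`[N-:4]=[N+:7]=[O:1].C/[CH:6]=[CH:8]/CC#N>>C[C@@H:6]1[O:1][N:7]=[N:4][C@H:8]1CC#N`

`[N-:4]=[N+:7]=[O:1].C/[CH:6]=[CH:8]/C1CCC1>>C[C@@H:6]1[O:1][N:7]=[N:4][C@H:8]1C1CCC1`

The two reactions drawn here belong to one class: read from left to right, each is a 1,3-dipolar cycloaddition of nitrous oxide to an alkene.

One swap separates the two drawings, and it is the group on C8: the cyanomethyl member has a cyanomethyl group there, and the cyclobutyl member has a cyclobutyl group, a ring of four carbons attached through one ring carbon. Everything else is the same in both. Nitrous oxide is the three-atom chain N4, N7, O1, drawn with the formal negative charge on N4 and the formal positive charge on N7. The alkene has its double bond between C6 and C8, with a methyl group on C6 and the varied group on C8, drawn trans across the double bond.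

In both reactions, O1-C6 and N4-C8 form in the same step. O1-N7 drops to a single bond, and so does C6-C8. As drawn, no bond breaks outright, and both formal charges are gone in the product.

The varied group is attached directly to C8, an atom that gains a bond. In the cyanomethyl member, a methylene carbon separates the cyano group from C8.

Each product is a ring of five atoms, running C6, O1, N7, N4, C8 and back to C6, with a double bond between N7 and N4. The methyl group stays on C6 and the varied group stays on C8.

No structure is optimised anew for either level: the geometries are those of B3LYP-D3(BJ)/def2-SVP; the kind of energy and the medium stay the same throughout: electronic energy, in the gas phase; which barrier is the lower is said only for gaps over 1.0 kcal/mol; for either member a barrier is the height above the separated molecules.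

For the cyanomethyl member the barrier at B3LYP-D3(BJ)/def2-SVP is 23.8 kcal/mol, for the cyclobutyl member it is 22.5 kcal/mol; the gap is 1.3 kcal/mol, and the lower barrier is the cyclobutyl member's.

At B3LYP-D3(BJ)/def2-TZVP, the cyanomethyl member has a barrier of 27.2 kcal/mol and the cyclobutyl member one of 25.8 kcal/mol; the gap is 1.4 kcal/mol, and the lower barrier is the cyclobutyl member's.

From B3LYP-D3(BJ)/def2-SVP to B3LYP-D3(BJ)/def2-TZVP the cyanomethyl member's barrier moves by +3.4 kcal/mol and the cyclobutyl member's by +3.3 kcal/mol; the gap between the two, counted as the cyclobutyl member's barrier less the cyanomethyl member's, changes from -1.3 kcal/mol to -1.4 kcal/mol, by 0.1 kcal/mol.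

With 214 pairs of 201 reactions of this class counted, barriers move by 3.3 kcal/mol in the median, gaps by 0.2 kcal/mol, each taken without its sign; in eight of ten pairs the gap moves by 0.5 kcal/mol at most; counted over the 120 pairs whose gap is called at B3LYP-D3(BJ)/def2-SVP: the same order at B3LYP-D3(BJ)/def2-TZVP in 111, the other order in none, too close to call in 9; the count takes in this pair too.

When a further pair of the class is taken up, take the gap at B3LYP-D3(BJ)/def2-SVP as the estimate of the gap at B3LYP-D3(BJ)/def2-TZVP, usually to within 0.5 kcal/mol; against a gap's 0.2 kcal/mol, a barrier's own median move is 3.3 kcal/mol: twice as much or more; what is counted is what the change of level does to a pair's gap, not the error of either level.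

Worked on this pair: a move of 0.1 kcal/mol, within the allowance of 0.5 kcal/mol; and the order stands: the lower barrier is the cyclobutyl member's at B3LYP-D3(BJ)/def2-SVP and at B3LYP-D3(BJ)/def2-TZVP.

How often such an estimate holds was counted on some computed cases of the class; for further cases it may hold less often.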